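`Brc1ccc([C:1]([CH:3]=[C:6]=[O:7])=[O:4])cc1.CO[C:10]#[CH:2]>>CO[c:10]1[o:4][c:1](-c2ccc(Br)cc2)[cH:3][c:6](=[O:7])[cH:2]1`

`Brc1ccc([C:1]([CH:3]=[C:6]=[O:7])=[O:4])cc1.C[C:10]#[CH:2]>>C[c:10]1[o:4][c:1](-c2ccc(Br)cc2)[cH:3][c:6](=[O:7])[cH:2]1`

One class holds both reactions shown: taken from left to right as drawn, either one is a [4+2] cycloaddition of an alpha-oxoketene with an alkyne to a 4H-pyran-4-one.

The methoxy member carries a methoxy group on C10 of the alkyne, and the methyl member carries a methyl group on that same atom. The left-hand side of each member holds two separate molecules: the alpha-oxoketene, with a bromophenyl ring on its carbonyl carbon C1, and a terminal alkyne, whose C2 bears a hydrogen. In the alpha-oxoketene, C1 is double-bonded to O4 and singly bonded to C3, and C3 is double-bonded to C6, which is double-bonded to O7. The right-hand side of each member is one molecule, built around a six-membered ring with one oxygen atom in it. That ring runs from O4 through C1, C3, C6, C2 and C10 back to O4. Two new bonds close it: O4-C10 forms, and C6-C2 forms. No bond breaks as drawn. Among the bonds already present, O4-C1 drops to a single bond, C3-C6 drops to a single bond, and C1-C3 rises to a double bond. C10-C2, a triple bond on the left-hand side, is a double bond in the ring. The changed group sits directly on C10 on both sides. On the left-hand side, C10 is an end of the triple bond; on the right-hand side, C10 is the ring atom bonded to O4 and C2.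

Lower means more negative or less positive, and a lower member is named only where the two differ by more than 1.0 kcal/mol; for both members the reaction energy is taken between the separate, relaxed molecules of the two sides, right-hand side less left-hand side; at neither level is a structure relaxed again: reactants and products stand as optimised at B3LYP-D3(BJ)/def2-SVP; the reaction energies compared are electronic ones, for the gas phase.

The methoxy member has a reaction energy of -75.8 kcal/mol at B3LYP-D3(BJ)/def2-SVP, the methyl member one of -63.6 kcal/mol, so that the methoxy member lies 12.2 kcal/mol lower.

The methoxy member's reaction energy at B3LYP-D3(BJ)/def2-TZVP amounts to -68.6 kcal/mol, the methyl member's to -56.3 kcal/mol: a difference of 12.3 kcal/mol, and the methoxy member lies lower.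

The difference, the methyl member's reaction energy less the methoxy member's, is what a formal exchange would cost or give: the methyl member's reaction forwards together with the methoxy member's backwards.

The shifts from B3LYP-D3(BJ)/def2-SVP to B3LYP-D3(BJ)/def2-TZVP are +7.2 kcal/mol (the methoxy member) and +7.3 kcal/mol (the methyl member): the difference goes from +12.2 kcal/mol to +12.3 kcal/mol, a change of 0.1 kcal/mol.

For this class the count runs over 333 pairs, which draw on 229 reactions: 0.3 kcal/mol is the median size of a difference's change, 7.8 kcal/mol that of a reaction energy's shift; in eight pairs out of ten the change is 0.7 kcal/mol or less; a lower member is named at B3LYP-D3(BJ)/def2-SVP in 217 pairs; at B3LYP-D3(BJ)/def2-TZVP that member stays lower in 210, gives way in none, and the call is too close in 7; this pair is part of that count.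

If a further pair from the class is to be judged, carry the difference at B3LYP-D3(BJ)/def2-SVP over unchanged; eight times out of ten the difference at B3LYP-D3(BJ)/def2-TZVP lies within 0.7 kcal/mol of that; the ranking is kept in 210 of 217 ranked pairs; one reaction energy alone shifts by 7.8 kcal/mol in the median, at least double the 0.3 kcal/mol of a difference; what is measured is the change of level, not the error of either level.

The rule, applied to this pair, misses by 0.1 kcal/mol, within the 0.7 kcal/mol allowed; at B3LYP-D3(BJ)/def2-SVP as at B3LYP-D3(BJ)/def2-TZVP, the lower reaction energy belongs to the methoxy member.

How often such an estimate holds was counted on some computed cases of the class; for further cases it may hold less often.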